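What does "the barrier" of this step mean, given that one saddle point can be quoted as several correct numbers? At the transition state the reacting atoms form a ring of five atoms, in the reaction `COc1cccc([N:9]=[N+:2]=[N-:4])c1.C/[CH:8]=[CH:6]\C=O>>COc1cccc([N:9]2[N:2]=[N:4][C@H:6](C=O)[C@@H:8]2C)c1`. The ring holds N9, N2 and N4 of the azide chain and C6 and C8 of the carbon-carbon double bond. The aryl ring with its methoxy group stands on N9, the methyl group on C8 and the formyl group on C6. Two bonds form, N9-C8 and N4-C6. C8-C6 drops to a single bond, and N9-N2 drops to a single bond as well. The saddle point is s-cis: the oxygen of the carbonyl group on C6 lies on the same side of its bond to C6 as the double bond C8-C6.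

The step drawn here, read from left to right, is a 1,3-dipolar cycloaddition of an azide to an alkene.

Three questions are open. Which kind of energy is quoted? From where is it counted? Where does the step lead?

As the reference for the answer, the level is ωB97M-V/def2-TZVP//B3LYP-D3(BJ)/def2-SVP in the gas phase, the energies are given in electronic energy and a barrier is counted from the separated molecules, unless something else is named. The calculation gives the step a barrier of 16.2 kcal/mol at ωB97M-V/def2-TZVP//B3LYP-D3(BJ)/def2-SVP in the gas phase, in electronic energy, above the separated molecules. Zero-point energy is the next term, and with it the step carries a barrier of 17.4 kcal/mol at ωB97M-V/def2-TZVP//B3LYP-D3(BJ)/def2-SVP in the gas phase, in electronic energy with zero-point energy, above the separated molecules. Enthalpy comes next, with a barrier of 16.8 kcal/mol at ωB97M-V/def2-TZVP//B3LYP-D3(BJ)/def2-SVP in the gas phase, in enthalpy, above the separated molecules. Harmonic free energy assigns the saddle point a barrier of 30.0 kcal/mol at ωB97M-V/def2-TZVP//B3LYP-D3(BJ)/def2-SVP in the gas phase, in free energy (harmonic, 1 atm), above the separated molecules. Treating the low modes after Grimme leads to a barrier of 31.2 kcal/mol at ωB97M-V/def2-TZVP//B3LYP-D3(BJ)/def2-SVP in the gas phase, in free energy (low modes after Grimme, 1 atm), above the separated molecules.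

The standard state of a free energy names the reference condition of each species, and for dissolved species this is a fixed concentration. On the molar standard state, the harmonic treatment gives a barrier of 28.1 kcal/mol at ωB97M-V/def2-TZVP//B3LYP-D3(BJ)/def2-SVP in the gas phase, in free energy (harmonic, 1 M), above the separated molecules. The Grimme treatment on that standard state gives a barrier of 29.3 kcal/mol at ωB97M-V/def2-TZVP//B3LYP-D3(BJ)/def2-SVP in the gas phase, in free energy (low modes after Grimme, 1 M), above the separated molecules.

The count can begin at a second place. There the step has a barrier of 24.1 kcal/mol at ωB97M-V/def2-TZVP//B3LYP-D3(BJ)/def2-SVP in the gas phase, in electronic energy, above the complex of the two partners. In free energy with the Grimme treatment, the saddle point stands at a barrier of 25.3 kcal/mol at ωB97M-V/def2-TZVP//B3LYP-D3(BJ)/def2-SVP in the gas phase, in free energy (low modes after Grimme, 1 atm), above the complex of the two partners. How far apart do the two zeros lie? Counted from the complex of the two partners the barrier in electronic energy at B3LYP-D3(BJ)/def2-SVP in the gas phase is 10.2 kcal/mol higher than counted from the separated molecules. One caution: in a basis of this size each partner borrows the other's basis functions once the two are close, which lowers the complex and the transition state by a few kcal/mol against the separated molecules (basis-set superposition).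

Where does the step lead? The path shows a reaction energy of -13.0 kcal/mol at B3LYP-D3(BJ)/def2-SVP in the gas phase, in electronic energy, between the minima at the two ends of the path. It also shows a reaction energy of -20.3 kcal/mol at ωB97M-V/def2-TZVP//B3LYP-D3(BJ)/def2-SVP in the gas phase, in electronic energy, between the minima at the two ends of the path.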